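I start at the reactant end, with both partners still whole. One is `CC#[C-:3]`, a propynyl anion. Its formal negative charge sits on the terminal alkyne carbon, C3. The other is `C=C[C:8](C1CC1)=[O:5]`, a ketone. Its carbonyl carbon C8 carries a vinyl group on one side and a cyclopropyl ring on the other, and it is double-bonded to O5.

Now the product, `C=C[C@@:8](C1CC1)([C:3]#CC)[O-:5]`. C8 has four substituents there: vinyl, cyclopropyl, the propynyl group through C3, and O5. The formal negative charge now stands on O5. So I can name the changes from the drawings. C3-C8 forms. C8-O5 drops to a single bond. The triple bond of the alkyne and the vinyl double bond are drawn the same on both sides. I leave them alone.

What is open? How high is the climb? Where on the path does the transition state lie? Do the bond changes come in one go or in separate stages? How far apart are C3 and C8 at each end of the path?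

I need conventions before any number. For the energies, the level is B3LYP-D3(BJ)/ma-def2-SVP (with p functions on hydrogen) in a conductor-like polarizable continuum model of dimethyl sulfoxide and the energies are given in electronic energy, unless something else is named; a barrier is counted from the complex of the two partners; the geometries were optimised in that medium too. For the bonding, by bond order is meant the Wiberg bond order in the IAO basis, by charge the IAO charge.

I go to the reactant end and look at the gap between the anionic carbon and the carbonyl carbon. 1% into the stretch of the path in which the bonds change, the electronic energy at B3LYP-D3(BJ)/ma-def2-SVP (with p functions on hydrogen) in a conductor-like polarizable continuum model of dimethyl sulfoxide stands at 6.0 kcal/mol above the complex of the two partners; C3-C8 is 2.91 Å long (bond order 0.05).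

Next I want the top of the path. As for its place, the transition state lies at 50% of the stretch of the path in which the bonds change. How far have the bonds come there? Judged by how far the bond changes have come, the transition state is early. I commit to that and check the new bond by itself: C3-C8 reaches half of its change at 66% of the stretch of the path in which the bonds change.

Then the question of stages. Along the path the bonds change in one stage.

Now the height. The path's own top gives a barrier of 8.8 kcal/mol in electronic energy above the complex of the two partners at B3LYP-D3(BJ)/ma-def2-SVP (with p functions on hydrogen) in a conductor-like polarizable continuum model of dimethyl sulfoxide. On the same geometries, the second method yields a barrier of 9.7 kcal/mol in electronic energy above the complex of the two partners at ωB97M-V/def2-TZVP//B3LYP-D3(BJ)/ma-def2-SVP (with p functions on hydrogen) in a conductor-like polarizable continuum model of dimethyl sulfoxide.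

What remains is the product end. I look again at the same pair of atoms, C3 and C8, and at the energy against the complex. 97% into the stretch of the path in which the bonds change, the electronic energy at B3LYP-D3(BJ)/ma-def2-SVP (with p functions on hydrogen) in a conductor-like polarizable continuum model of dimethyl sulfoxide stands at 4.3 kcal/mol below the complex of the two partners; C3-C8 is 1.62 Å long (bond order 0.88).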